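`C[Si](C)(C)/[CH:9]=[CH:4]/[CH:1]=[CH2:8].O=[N+]([O-])[CH:2]=[CH2:7]`

The bonds of this cycloaddition change within a ring of six atoms at the saddle point: C8, C1, C4 and C9 of the silyl-substituted diene `C[Si](C)(C)/[CH:9]=[CH:4]/[CH:1]=[CH2:8]`, and C2 and C7 of nitroethene, `O=[N+]([O-])[CH:2]=[CH2:7]`. The trimethylsilyl group stands on C9, one terminus of the diene, and the nitro group on C2. As drawn, C8-C7 forms and C9-C2 forms. Within the diene, C8-C1 drops to a single bond and C4-C9 drops to a single bond, while C1-C4 rises to a double bond. In the alkene partner, C7-C2 drops to a single bond. The product is the cyclohexene `C[Si](C)(C)[C@@H]1C=CCC[C@H]1[N+](=O)[O-]`, in which the carbon that bears silicon and the carbon that bears the nitro group are neighbours; the transition state located for this pairing is the exo one.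

The saddle point and the minima on both sides were optimised at a single level, and every other level discussed here is a single point on those structures. Two questions are open. How high is the barrier at the level of the optimisation? And what does each of the other levels give for the same step?

The convention comes before any energy: the level is B3LYP-D3(BJ)/def2-SVP in the gas phase and the energies are given in electronic energy, unless something else is named; a barrier is counted from the separated molecules. For the approach of the two molecules the calculation finds a 4.3 kcal/mol barrier in electronic energy above the separated molecules at B3LYP-D3(BJ)/def2-SVP in the gas phase. The ring closure comes with a -50.3 kcal/mol reaction energy in electronic energy between the separate, relaxed molecules of the two sides at B3LYP-D3(BJ)/def2-SVP in the gas phase.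

The nearest variant by name comes next. It yields a 15.8 kcal/mol barrier in electronic energy above the separated molecules at B3LYP/def2-SVP//B3LYP-D3(BJ)/def2-SVP in the gas phase, beside a -39.3 kcal/mol reaction energy in electronic energy between the separate, relaxed molecules of the two sides at B3LYP/def2-SVP//B3LYP-D3(BJ)/def2-SVP in the gas phase. Stated as a contribution, at B3LYP-D3(BJ)/def2-SVP, in electronic energy, the D3(BJ) dispersion term lowers the barrier, counted from the separated molecules, by 11.5 kcal/mol.

Then comes the one level of the set that has another basis set. The result is a 10.0 kcal/mol barrier in electronic energy above the separated molecules at B3LYP-D3(BJ)/def2-TZVP//B3LYP-D3(BJ)/def2-SVP in the gas phase, and going from B3LYP-D3(BJ)/def2-SVP to B3LYP-D3(BJ)/def2-TZVP//B3LYP-D3(BJ)/def2-SVP, in electronic energy in the gas phase, raises the barrier, counted from the separated molecules, by 5.7 kcal/mol. The reaction energy here is a -41.1 kcal/mol reaction energy in electronic energy between the separate, relaxed molecules of the two sides at B3LYP-D3(BJ)/def2-TZVP//B3LYP-D3(BJ)/def2-SVP in the gas phase.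

Two further levels remain. One of them returns a 3.1 kcal/mol barrier in electronic energy above the separated molecules at PBE0-D3(BJ)/def2-SVP//B3LYP-D3(BJ)/def2-SVP in the gas phase; going from B3LYP-D3(BJ)/def2-SVP to PBE0-D3(BJ)/def2-SVP//B3LYP-D3(BJ)/def2-SVP, in electronic energy in the gas phase, lowers the barrier, counted from the separated molecules, by 1.2 kcal/mol. With it goes a -60.3 kcal/mol reaction energy in electronic energy between the separate, relaxed molecules of the two sides at PBE0-D3(BJ)/def2-SVP//B3LYP-D3(BJ)/def2-SVP in the gas phase. The other assigns the step a 9.3 kcal/mol barrier in electronic energy above the separated molecules at ωB97X-D/def2-SVP//B3LYP-D3(BJ)/def2-SVP in the gas phase and a -57.7 kcal/mol reaction energy in electronic energy between the separate, relaxed molecules of the two sides at ωB97X-D/def2-SVP//B3LYP-D3(BJ)/def2-SVP in the gas phase. What is shown is a set of values for one saddle point; a ranking of the levels by quality lies outside the scope of these calculations. For the last entry, going from B3LYP-D3(BJ)/def2-SVP to ωB97X-D/def2-SVP//B3LYP-D3(BJ)/def2-SVP, in electronic energy in the gas phase, raises the barrier, counted from the separated molecules, by 5.0 kcal/mol. Outside that comparison, ωB97M-V/def2-TZVP, which benchmarks usually find more accurate, gives this step a barrier of 14.1 kcal/mol and a reaction energy of -49.9 kcal/mol on the same geometries.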